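The step is drawn as `[CH2:8]=[N+:7]=[N-:5].FC(F)(F)[C:4]#[N:3]>>FC(F)(F)[C:4]1=[N:3][N:5]=[N:7][CH2:8]1`. In the left-hand molecule C8 is a methylene end with two hydrogens, bonded to N7. N7 stands in the middle of a chain of three atoms and carries the formal positive charge; N5, at the other end of that chain, carries the formal negative charge. In the second molecule C4 bears the trifluoromethyl group and is joined by a triple bond to N3, whose only neighbour it is.

The step drawn here, read from left to right, is a 1,3-dipolar cycloaddition of a diazo compound to a nitrile.

Two bonds form, C8-C4 and N5-N3. The methylene end thus goes to the carbon that bears the trifluoromethyl group, and the terminal nitrogen N5 goes to the terminal nitrogen N3. C8-N7 drops to a single bond. C4-N3 is drawn triple on the left and double on the right, and N7-N5 is drawn double on both sides. The product is a ring of five atoms. In it C8 keeps its two hydrogens and has N7 and C4 as neighbours, while N3 has C4 and N5 as neighbours.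

The drawing leaves open how the energy runs between these two ends and where the transition state lies. By bond order is meant the Wiberg bond order in the IAO basis. What follows is electronic energy at B3LYP-D3(BJ)/def2-SVP in the gas phase wherever nothing else is named, with each barrier counted from the complex of the two partners.

The atoms to look at are C8 and C4, then N5 and N3. How far apart do these pairs stand at a point on the way up, and what is the energy there? At 25% of the stretch of the path in which the bonds change the electronic energy at B3LYP-D3(BJ)/def2-SVP in the gas phase is 9.1 kcal/mol above the complex of the two partners, with C8-C4 at 2.20 Å (bond order 0.25), N5-N3 at 2.55 Å (0.12).

Where does the transition state lie? The transition state comes at 37% of the stretch of the path in which the bonds change. The two forming bonds have made 31% of their change in bond order at the transition state, on average: by that measure (under 40% early, over 60% late) it is early; where it lies on the way, in per cent of the stretch, is another measure.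

How high is the barrier? The climb comes out as a barrier in electronic energy above the complex of the two partners at B3LYP-D3(BJ)/def2-SVP in the gas phase that comes to 10.7 kcal/mol. Beside it stands a barrier in electronic energy above the complex of the two partners at ωB97M-V/def2-TZVP//B3LYP-D3(BJ)/def2-SVP in the gas phase that comes to 12.7 kcal/mol. Along the path the bonds change in one stage.

C8 and C4, N5 and N3 are again the atoms to watch. Where do C8-C4 and N5-N3 stand on the other side of the transition state? At 97% of the stretch of the path in which the bonds change the electronic energy at B3LYP-D3(BJ)/def2-SVP in the gas phase is 11.7 kcal/mol below the complex of the two partners, with C8-C4 at 1.51 Å (bond order 0.98), N5-N3 at 1.60 Å (0.90).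

At 97% of that stretch the path is not yet at its end: the energy there lies 3.8 kcal/mol above the minimum at the product end of the path. The step as drawn comes with a reaction energy of -15.5 kcal/mol in electronic energy between the minima at the two ends of the path at B3LYP-D3(BJ)/def2-SVP in the gas phase.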